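Let us stand at the board with the forecaster and begin where it began. The forecaster saw this step, `FC(F)(F)c1c[n:9][c:2]([N:6]=[N+:4]=[N-:1])cn1>>FC(F)(F)c1c[n:9]2[n:1][n:4][n:6][c:2]2cn1`, and it reasoned that the end nitrogen N1 of the azide should reach over to the ring nitrogen N9. As drawn, from left to right, this step is an azide-tetrazole ring closure.

We read the drawing together. C2 carries the azide through N6, N4 stands between N6 and N1, and N9 is the ring neighbour of C2. The drawn ring has six atoms, two of them nitrogen, and a trifluoromethyl group stands on one of its carbons. One bond is marked as forming, N9-N1, and none is marked as breaking.

The forecaster reasoned that the azide would hold N1 close to N9 when it lay coplanar with the ring. It expected the closure to need no strong activation for that reason. Then came the brakes. The forecaster argued that the trifluoromethyl group would pull density from the ring and make N9 a poorer nucleophile, and it thought that this should raise the barrier somewhat. It reasoned that a ring with two nitrogens would already be short of electrons, and it pictured N9 as a reluctant donor. The forecaster expected a price for the azide giving up its cumulated character, and it expected the new ring of the product to pay against that price. The forecaster judged the step to be close to thermoneutral or slightly uphill, and it inferred a central transition state from that balance. The forecaster guessed a figure for the barrier from these opposing pulls, and it guessed an N9-N1 distance well beyond the final bond yet inside van der Waals contact.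

Now we leave the forecast and open the calculation. Before we write any energy on the board, we agree on one convention: what follows is free energy (low modes after Grimme, 1 atm) at ωB97M-V/def2-TZVP on geometries from B3LYP-D3(BJ)/def2-SVP in the gas phase wherever nothing else is named, with each barrier counted from the minimum at the reactant end of the path. We start with the overall shape of the reaction coordinate, and here the path has a single stage. For the two ends of that path, we note a reaction energy in free energy (low modes after Grimme, 1 atm) between the minima at the two ends of the path at ωB97M-V/def2-TZVP//B3LYP-D3(BJ)/def2-SVP in the gas phase that comes to 0.1 kcal/mol.

What does a surrounding medium do to the climb? On the first continuum model, going from the gas phase to a conductor-like polarizable continuum model of toluene at B3LYP-D3(BJ)/def2-SVP, in electronic energy, moves the barrier, counted from the reactant at its lowest located minimum, by 0.5 kcal/mol, which counts as about the same. The second model gives its own entry: going from the gas phase to the SMD (solvation model based on density) continuum model of toluene at B3LYP-D3(BJ)/def2-SVP, in electronic energy, lowers the barrier, counted from the reactant at its lowest located minimum, by 1.2 kcal/mol. Next on the board, going from the gas phase to the SMD (solvation model based on density) continuum model of acetonitrile at B3LYP-D3(BJ)/def2-SVP, in electronic energy, lowers the barrier, counted from the reactant at its lowest located minimum, by 2.0 kcal/mol.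

Now we come to the height itself, taken method by method. The barrier in free energy (low modes after Grimme, 1 atm) above the minimum at the reactant end of the path in the gas phase, always with the saddle point and the minima on both sides as optimised at B3LYP-D3(BJ)/def2-SVP, comes to 22.3 kcal/mol at B3LYP-D3(BJ)/def2-SVP, 19.0 kcal/mol at B3LYP-D3(BJ)/6-31G(d), 21.9 kcal/mol at B3LYP-D3(BJ)/def2-TZVP, 23.6 kcal/mol at ωB97X-D/def2-SVP and 21.5 kcal/mol at ωB97M-V/def2-TZVP. The blind forecast of 22.0 kcal/mol for the barrier in free energy (low modes after Grimme, 1 atm) above the minimum at the reactant end of the path at ωB97M-V/def2-TZVP//B3LYP-D3(BJ)/def2-SVP in the gas phase was 0.5 kcal/mol too high, which counts as a hit.

We turn next to the geometry of the new bond. The saddle point has N9-N1 measuring 1.93 Å at the transition state, and the forecast of 1.90 Å for N9-N1 was 0.03 Å too short, which counts as a hit. At the closed end of the path we write N9-N1 measuring 1.35 Å at the product end of the path.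

We need one more convention on the board: by bond order is meant the Wiberg bond order in the IAO basis, by charge the IAO charge, at B3LYP-D3(BJ)/def2-SVP. Let us look at the electrons on the two atoms that meet. On the ring nitrogen we write -0.29 e on N9 at the reactant end of the path and -0.15 e on N9 at the transition state. On the end of the azide we write -0.10 e on N1 at the reactant end of the path and -0.05 e on N1 at the transition state.

What about the bonds themselves? The saddle point shows N9-N1 with a bond order of 0.49, C2-N6 with a bond order of 1.24 and N4-N1 with a bond order of 2.09. For the new bond, N9-N1 stands at 39% of its change in bond order. On the character of the saddle point, the blind forecast that the transition state would be central does not hold: this is an early transition state.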